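Which carbon holds the moving hydrogen closer at the transition state of the step below? The reaction is `CCC[C:7]([CH-:5][N+:8]#[C:10]C)=[C:1](C)[CH3:9]>>CCC/[C:7](=[CH:5]/[N:8]=[CH:10]/C)[C:1](C)=[CH2:9]`. The step drawn here, read from left to right, is a [1,6] shift of hydrogen from a methyl group, cis to the dipole on the far carbon of the vinyl group, to the nitrile carbon of a C-vinyl nitrile ylide, giving a 2-azatriene.

In the reactant, C10 bears a methyl group and is triple-bonded to N8, which carries a formal positive charge. C5 carries a formal negative charge and links N8 to C7. C7 bears a propyl group and is double-bonded to C1. C1 bears two methyl groups, and C9, the carbon of one of them, holds H9. Exactly one bond forms, H9-C10, and exactly one breaks, H9-C9. In the drawing, C9-C1 rises to a double bond, C7-C5 rises to a double bond, C1-C7 drops to a single bond, and N8-C10 drops to a double bond. The product carries no formal charges.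

What distances does H9 have to its two carbons at the saddle point? H9-C10 at the transition state, 1.44 Å, is longer than H9-C9, 1.30 Å. The bond that breaks begins with an H9-C9 distance of 1.11 Å at the reactant end of the path, and the bond that forms ends with an H9-C10 distance of 1.11 Å at the product end of the path.

How far has each bond come at that point, and where between reactant and product does it lie? Bond orders are Wiberg bond orders in the IAO basis and charges are IAO charges, at B3LYP-D3(BJ)/def2-SVP. The transition state has a bond order of 0.55 for H9-C9 at the transition state and a bond order of 0.38 for H9-C10. H9-C9 has covered 42% of the way to its product bond order, and H9-C10 has covered 41% of the way to its product bond order. On average the two forming and breaking bonds stand at 42% of their change in bond order. At the transition state, H9-C9 and H9-C10 are about equally far along, and this is a central transition state. Along the path the bonds change in one stage.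

What happens in the chain of heavy atoms meanwhile? The three carbon-carbon bonds of the drawn changes appear at the transition state as a bond order of 1.25 for C9-C1 at the transition state, a bond order of 1.29 for C7-C5 and a bond order of 1.48 for C1-C7. The link from C5 to N8, drawn single on both sides, has a bond order of 1.41 for N8-C5.

What charge does the hydrogen carry on its way between the two carbons? The structure starts with a charge of 0.13 e on H9 at the reactant end of the path, and the saddle point has a charge of 0.12 e on H9 at the transition state.

How high is the barrier, and where does the step end? Unless the sentence names something else, read every energy as free energy (low modes after Grimme, 1 M) at ωB97M-V/def2-TZVP on geometries from B3LYP-D3(BJ)/def2-SVP in the gas phase and every barrier as measured from the reactant at its lowest located minimum. The calculation gives a barrier of 14.5 kcal/mol above the reactant at its lowest located minimum, in free energy (low modes after Grimme, 1 M) at ωB97M-V/def2-TZVP//B3LYP-D3(BJ)/def2-SVP in the gas phase. The step ends with a reaction energy that comes to -23.9 kcal/mol between the reactant and the product, each at its lowest located minimum, in free energy (low modes after Grimme, 1 M) at ωB97M-V/def2-TZVP//B3LYP-D3(BJ)/def2-SVP in the gas phase.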